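`Br[c:8]1[cH:1][cH:6]o[cH:3]1.O=[N+]([O-])[CH:7]=[CH2:5]`

Six atoms make up the ring in which the bonds change: C6, C1, C8 and C3 of the bromofuran `Br[c:8]1[cH:1][cH:6]o[cH:3]1`, and C7 and C5 of nitroethene `[CH2:5]=[CH:7][N+](=O)[O-]`. C8 bears the bromine, C7 the nitro group, and C6 and C3 both flank the ring oxygen. Two bonds form, C6-C7 and C3-C5. C1-C8 rises to a double bond, while C6-C1, C8-C3 and C7-C5 each drop to a single bond. The product `O=[N+]([O-])[C@H]1C[C@@H]2O[C@H]1C=C2Br` is an oxygen-bridged bicycle, and the saddle point located is the endo one. How high does this saddle point lie, and how does the answer depend on the kind of energy quoted and on the level of theory?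

A convention comes first: what follows is electronic energy at ωB97M-V/def2-TZVP on geometries from B3LYP-D3(BJ)/def2-SVP in the gas phase wherever nothing else is named, with each barrier counted from the separated molecules. On that footing the cycloaddition has a 14.2 kcal/mol barrier in electronic energy above the separated molecules at ωB97M-V/def2-TZVP//B3LYP-D3(BJ)/def2-SVP in the gas phase.

The kinds of energy are taken in turn. Zero-point energy is the vibrational energy that a molecule keeps even in its lowest vibrational state. With it included, the calculation gives a 15.7 kcal/mol barrier in electronic energy with zero-point energy above the separated molecules at ωB97M-V/def2-TZVP//B3LYP-D3(BJ)/def2-SVP in the gas phase. The thermal terms then lead to a 15.0 kcal/mol barrier in enthalpy above the separated molecules at ωB97M-V/def2-TZVP//B3LYP-D3(BJ)/def2-SVP in the gas phase. As for the next kind, going from electronic energy to free energy (harmonic, 1 atm) at B3LYP-D3(BJ)/def2-SVP in the gas phase raises the barrier, counted from the separated molecules, by 14.8 kcal/mol. The result for the same saddle point is a 29.0 kcal/mol barrier in free energy (harmonic, 1 atm) above the separated molecules at ωB97M-V/def2-TZVP//B3LYP-D3(BJ)/def2-SVP in the gas phase. A different handling of the low modes yields a 29.4 kcal/mol barrier in free energy (low modes after Grimme, 1 atm) above the separated molecules at ωB97M-V/def2-TZVP//B3LYP-D3(BJ)/def2-SVP in the gas phase. A change of standard state alone leaves a 27.1 kcal/mol barrier in free energy (harmonic, 1 M) above the separated molecules at ωB97M-V/def2-TZVP//B3LYP-D3(BJ)/def2-SVP in the gas phase, and both changes applied at once leave a 27.5 kcal/mol barrier in free energy (low modes after Grimme, 1 M) above the separated molecules at ωB97M-V/def2-TZVP//B3LYP-D3(BJ)/def2-SVP in the gas phase.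

The level of theory is the second variable, examined on unchanged geometries. Here, with the saddle point and the minima on both sides kept as optimised at B3LYP-D3(BJ)/def2-SVP, the barrier in electronic energy above the separated molecules in the gas phase comes to 9.5 kcal/mol at B3LYP-D3(BJ)/def2-SVP, 13.0 kcal/mol at B3LYP-D3(BJ)/def2-TZVP, 13.5 kcal/mol at M06-2X/def2-TZVP, 12.5 kcal/mol at ωB97X-D/def2-SVP and 14.2 kcal/mol at ωB97M-V/def2-TZVP. Against the level of the geometries, going from B3LYP-D3(BJ)/def2-SVP to B3LYP-D3(BJ)/def2-TZVP//B3LYP-D3(BJ)/def2-SVP, in electronic energy in the gas phase, raises the barrier, counted from the separated molecules, by 3.5 kcal/mol. With another functional, going from B3LYP-D3(BJ)/def2-SVP to M06-2X/def2-TZVP//B3LYP-D3(BJ)/def2-SVP, in electronic energy in the gas phase, raises the barrier, counted from the separated molecules, by 4.0 kcal/mol. Finally, going from B3LYP-D3(BJ)/def2-SVP to ωB97X-D/def2-SVP//B3LYP-D3(BJ)/def2-SVP, in electronic energy in the gas phase, raises the barrier, counted from the separated molecules, by 3.0 kcal/mol.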